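`CC1(C)O[C:4](C)(C)[CH:2]1[OH:5]`

The bonds to deal with are C4-H5, which has to be made, and O5-H5 and C4-C2, which have to be broken, in `CC1(C)O[C:4](C)(C)[CH:2]1[OH:5]>>CC(C)(O[CH:4](C)C)[CH:2]=[O:5]`.

The steps of its class are taken from two public data sets and computed anew: those in which the same pattern of bonds between the same elements forms, breaks and changes in order.

The reactant is an oxetane: a four-membered ring of one oxygen and three carbons, with a hydroxyl group on the ring carbon C2. C2 lies between C4 and a second ring carbon that carries no label. C2 bears one hydrogen and the hydroxyl oxygen O5, and H5 is the hydrogen on O5. C4 carries two methyl groups and is bonded to the ring oxygen and to C2, so it has no hydrogen in the reactant. The unlabelled ring carbon also carries two methyl groups and is also bonded to the ring oxygen. O5 and C4 are both bonded to C2, so H5 starts on an atom one carbon away from C4.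

No second molecule appears in the drawing: one molecule gives one isomer of it. C4-C2 breaks, and that opens the ring. O5-H5 breaks and C4-H5 forms, which places H5 on C4. C2-O5 rises to a double bond. The bonds from the ring oxygen to its two carbons stand on both sides of the drawing, as do the four methyl groups and the hydrogen on C2.

The product is an open-chain ether with an aldehyde group. New in it are the aldehyde carbon C2, doubly bonded to O5, and an isopropyl group on the ether oxygen, in which C4 now bears the former H5.

Counted from the minimum at the reactant end of the path: electronic energies, gas phase, geometries from B3LYP-D3(BJ)/def2-SVP throughout.

This step's barrier reads 78.6 kcal/mol at B3LYP/def2-SVP and 78.7 kcal/mol at B3LYP-D3(BJ)/def2-SVP, a move by +0.1 kcal/mol.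

For that change the class's median is 0.0 kcal/mol over 194 steps computed alike; eight of ten lie between -0.4 kcal/mol and +0.4 kcal/mol; this step lies inside that span.

Between B3LYP/def2-SVP and B3LYP-D3(BJ)/def2-SVP the class's median move is small, 0.0 kcal/mol: on a next step of this class computed alike it is the allowance that counts: 0.4 kcal/mol around the barrier at B3LYP/def2-SVP with the median added, as in eight of ten or more of these steps.

On this step itself 78.6 kcal/mol with the median added gives 78.6 kcal/mol, 0.1 kcal/mol from the 78.7 kcal/mol at B3LYP-D3(BJ)/def2-SVP: within that allowance; without the median added the miss is 0.1 kcal/mol; this step is itself among the 194 steps counted.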